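`O=[C:9]=[CH:6]F.COC(OC)[CH:5]=[O:7]`

Which bonds have to be made and broken among C5, O7, C6 and C9 in `O=[C:9]=[CH:6]F.COC(OC)[CH:5]=[O:7]>>COC(OC)[C@H:5]1[C@@H:6](F)[C:9](=O)[O:7]1`? As drawn, from left to right, this step is a [2+2] cycloaddition of a ketene with a carbonyl compound to a beta-lactone.

Which molecule carries C6 and C9? It is fluoroketene, `O=[C:9]=[CH:6]F`. C9 is the central ketene carbon, doubly bonded to its own oxygen and to C6, and C6 bears one fluorine and one hydrogen.

Which molecule carries C5 and O7? It is dimethoxyacetaldehyde, `COC([CH:5]=[O:7])OC`. C5 is the aldehyde carbon, doubly bonded to O7. It bears one hydrogen and is joined to a carbon that holds two methoxy groups and a hydrogen.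

What is new on the product side? C6-C5 forms and C9-O7 forms. What is gone is one bond of each drawn double bond: C6-C9 drops to a single bond, and C5-O7 drops to a single bond.

What does the product look like? The molecule `COC(OC)[C@@H:5]1[O:7][C:9](=O)[C@@H:6]1F` contains a four-membered ring with one oxygen in it. In that ring, O7 links C5 to C9. C9 keeps a doubly bonded oxygen outside the ring, C6 bears the fluorine and a hydrogen, and C5 bears a hydrogen and the dimethoxymethyl group. C5 and C6 are both drawn as stereocentres.

The energies are electronic, in the gas phase; each reaction energy is taken between the separate, relaxed molecules of the two sides; both levels are run on one set of geometries, from B3LYP-D3(BJ)/def2-SVP.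

This step's reaction energy reads -47.3 kcal/mol at B3LYP-D3(BJ)/def2-SVP and -40.3 kcal/mol at B3LYP-D3(BJ)/def2-TZVP; the shift is +7.0 kcal/mol.

Within the class, over 383 counted steps, the median shift is +6.3 kcal/mol and eight of ten fall between +5.4 kcal/mol and +7.4 kcal/mol; among those counted, this step lies inside that span.

For a further step in this class, its reaction energy at B3LYP-D3(BJ)/def2-SVP plus 6.3 kcal/mol stands for the one at B3LYP-D3(BJ)/def2-TZVP, give or take 1.1 kcal/mol (how far the span above reaches from its median); the margin is on the shift between the two levels alone, not on how accurate either level is.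

This step by the rule: -47.3 kcal/mol plus 6.3 kcal/mol comes to -41.0 kcal/mol, where B3LYP-D3(BJ)/def2-TZVP gives -40.3 kcal/mol; 0.7 kcal/mol apart, inside the margin. B3LYP-D3(BJ)/def2-TZVP puts this step's reaction energy too high: on the same geometries ωB97M-V/def2-TZVP gives -47.4 kcal/mol.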